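Follow the reaction `N#CC[N:6]=[N+:5]=[N-:8].C/[CH:2]=[CH:1]\C1CCCC1>>C[C@H:2]1[N:8]=[N:5][N:6](CC#N)[C@H:1]1C1CCCC1` along its path from the reactant end to the product end, and state where the transition state lies and how high the barrier is.

At the reactant end of the path every bond is as drawn in the two reactants. The first reactant, `N#CC[N:6]=[N+:5]=[N-:8]`, holds a chain of three nitrogen atoms: N6 is bonded to a methylene carbon that carries the cyano group, N5 in the middle of the chain has the formal positive charge, and N8 at the open end of the chain has the formal negative charge. The second reactant, `C/[CH:2]=[CH:1]\C1CCCC1`, has its double bond between C1 and C2: C1 carries the cyclopentyl ring and C2 carries a methyl group. As drawn, from left to right, this step is a 1,3-dipolar cycloaddition of an azide to an alkene.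

The product, `C[C@H:2]1[N:8]=[N:5][N:6](CC#N)[C@H:1]1C1CCCC1`, holds a new ring of five atoms. Going round that ring one meets N6, N5, N8, C2 and C1, with the methylene carbon still on N6, the methyl group still on C2 and the cyclopentyl ring still on C1. Two bonds form, N6-C1 and N8-C2, one at each end of the nitrogen chain. C1-C2 drops to a single bond, and so does N6-N5. The formal charges on N5 and N8 are gone in the drawn product. The cyano group, the methyl group and the cyclopentyl ring stand in none of the bonds that change.

Now to the path itself. The setting, unless another is named: electronic energy, B3LYP-D3(BJ)/def2-SVP, the gas phase, with a barrier measured from the complex of the two partners. Bond orders are Wiberg bond orders in the IAO basis. Along the path the bonds change in one stage.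

The two forming bonds carry the account from here. Where does the transition state lie? The transition state lies at 42% of the stretch of the path in which the bonds change. The atoms to look at are N6 with its partner C1 and N8 with its partner C2: the point at 42% of the stretch of the path in which the bonds change has an electronic energy at B3LYP-D3(BJ)/def2-SVP in the gas phase of 17.2 kcal/mol above the complex of the two partners, with 2.26 Å for N6-C1 (bond order 0.28), 2.08 Å for N8-C2 (0.38).

How high is the barrier? The saddle point gives a 17.2 kcal/mol barrier above the complex of the two partners, in electronic energy at B3LYP-D3(BJ)/def2-SVP in the gas phase. Beside it the calculation places a 22.0 kcal/mol barrier above the complex of the two partners, in electronic energy at ωB97M-V/def2-TZVP//B3LYP-D3(BJ)/def2-SVP in the gas phase.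

And how do the two forming bonds stand on average at this saddle point? Early or late is judged here by the bond orders: on average the two forming bonds have come 34% of their way at the transition state (early under 40%, late over 60%), which makes it early; the place on the way, in per cent of the stretch, is a second measure.

The next place to look is again at N6-C1 and N8-C2: the point at 73% of the stretch of the path in which the bonds change has an electronic energy at B3LYP-D3(BJ)/def2-SVP in the gas phase of 6.1 kcal/mol above the complex of the two partners, with 1.97 Å for N6-C1 (bond order 0.63), 1.68 Å for N8-C2 (0.81).

At 73% of that stretch the path is not yet at its end: the energy there lies 30.8 kcal/mol above the minimum at the product end of the path. The step has a reaction energy that comes to -24.7 kcal/mol between the minima at the two ends of the path, in electronic energy at B3LYP-D3(BJ)/def2-SVP in the gas phase.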